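`[H]/N=C(/N)[C:8](N)([C:9]#N)[C-:5]=[NH2+:1]`

The bonds change within a ring of three atoms, C8, C9 and C5, at the transition state. In the reactant `[H]/N=C(/N)[C:8](N)([C:9]#N)[C-:5]=[NH2+:1]` the cyano carbon C9 sits on C8, which also carries an amino group and the amidine carbon; its neighbour C5 is drawn with a negative formal charge and a double bond to the positively charged N1. In the product `[H]/N=C(N)\[C:8](N)=[C:5](\[C:9]#N)[NH2:1]` the cyano group stands on C5. The C8-C9 bond breaks and the C5-C9 bond forms, C8-C5 rises to a double bond, and C5-N1 drops to a single bond. How high is the barrier to this shift of the cyano group, and how long a time does it correspond to?

On the convention for energies, barriers are counted from the minimum at the reactant end of the path; unless something else is named they are given in free energy (low modes after Grimme, 1 M), in the gas phase, at ωB97M-V/def2-TZVP//B3LYP-D3(BJ)/def2-SVP. For the shift the calculation finds a barrier of 28.4 kcal/mol in free energy (low modes after Grimme, 1 M) above the minimum at the reactant end of the path at ωB97M-V/def2-TZVP//B3LYP-D3(BJ)/def2-SVP in the gas phase.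

Two derived quantities translate this value into time. The rate constant is what transition state theory assigns to a free-energy barrier at one stated temperature, for the gas phase. The half-life is the time after which half of the starting molecules are left at that rate constant. The Eyring treatment gives an Eyring rate constant of 9.9 x 10^-9 s-1 at 298.15 K (25 °C), from the free energy (low modes after Grimme, 1 M) barrier carried to that temperature. This rate constant yields a half-life of 2.2 y at 298.15 K (25 °C), from the free energy (low modes after Grimme, 1 M) barrier carried to that temperature. Such a time is counted in years. The same treatment locates a temperature of 101 °C at which the half-life comes to one hour. These figures are model quantities and carry the uncertainty of the barrier beneath them. None of these times is sharper than the barrier behind it, and a barrier at this level may be off by 3 to 5 kcal/mol, which at room temperature is a factor of about 160 to 4,600 in rate.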